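`C[C:7]1([N+:9](C)(C)[O-:5])CC[CH2:8]1`

The bonds to be made and broken, among the atoms H8, O5, C7, C8 and N9, stand in `C[C:7]1([N+:9](C)(C)[O-:5])CC[CH2:8]1>>C[C:7]1=[CH:8]CC1.C[N:9](C)[OH:5]`. The step drawn here, read from left to right, is a Cope elimination. The reactant `C[C:7]1([N+:9](C)(C)[O-:5])CC[CH2:8]1` is a four-membered carbon ring. Ring atom C7 carries a methyl group and the nitrogen N9, which bears two further methyl groups and the oxygen O5; N9 has a formal positive charge and O5 a formal negative charge. C8, the ring neighbour of C7, is a methylene carbon, and one of its hydrogens is H8. H8-O5 forms, H8-C8 breaks and C7-N9 breaks, and in the same step C8-C7 rises to a double bond. That double bond makes `C[C:7]1=[CH:8]CC1` a cyclobutene, in which C7 bears the methyl group and C8 one hydrogen; `C[N:9](C)[OH:5]` is a neutral hydroxylamine, in which O5 bears the former H8. In this class one molecule passes through the saddle point; level, geometries and harmonic frequencies: B3LYP-D3(BJ)/def2-SVP, gas phase; both barriers count from the reactant at its lowest located minimum. At absolute zero the vibrations still hold energy, the zero-point energy; its change up to the saddle point corrects the electronic barrier. A barrier of 18.9 kcal/mol with zero-point energy stands beside this step's electronic barrier of 23.5 kcal/mol: the correction is -4.6 kcal/mol. Four in five of 86 counted steps of the class show a correction from -4.8 kcal/mol to -3.6 kcal/mol, median -4.3 kcal/mol; this step's correction lies inside that range. Expect a further step's barrier with zero-point energy to be its electronic barrier less 4.3 kcal/mol, with a margin of 0.7 kcal/mol, as in at least four of five counted steps of the class. Applied here the rule yields 19.2 kcal/mol, the calculation 18.9 kcal/mol; that leaves 0.3 kcal/mol, which is inside the margin. With the geometries unchanged, a better level, ωB97M-V/def2-TZVP, gives this step an electronic barrier of 33.6 kcal/mol.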